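Let us put the step on the board: `C[C:5](N)(/[N:6]=[CH:7]\[N:2]=[CH2:9])[CH3:1]>>C[C:5](=[NH2+])/[N:6]=[CH:7]\[N:2]([CH2-:9])[CH3:1]`.

The forecaster thought of a methyl group walking along a conjugated chain. C1 is a methyl carbon on C5, and C5 also carries a second methyl group, an amino group and N6. The chain runs from N6 through C7 to N2, the imine nitrogen, which bears the methylene end C9. In the drawn product C1 sits on N2, the nitrogen on C5 has a formal positive charge and C9 has a formal negative charge. C1-N2 forms and C5-C1 breaks.

The forecaster reasoned that a methyl group would migrate poorly. It pictured a carbon held between C5 and N2 by two long partial bonds. It judged that an unactivated carbon-carbon single bond would be costly to break. It argued that a gas-phase zwitterion with an unsupported carbanion on C9 would be a very unfavourable destination, and that the step should be strongly endothermic. It expected some help from the amino group on C5 and from the lone pair on N2, but it concluded that neither would offset those costs. The forecaster placed its barrier in the range it would assign to forced methyl migrations that also build charge. The forecaster inferred that the transition state should be late because the step would climb toward a high-energy product. It expected the forming C1-N2 bond to be the shorter of the two, with both bonds stretched beyond normal single-bond lengths.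

Now to the calculation, with a word on how we count: barriers are counted from the minimum at the reactant end of the path; unless something else is named they are given in electronic energy, in the gas phase, at ωB97M-V/def2-TZVP//B3LYP-D3(BJ)/def2-SVP. Taking the two ends of the step, the calculation gives a 31.5 kcal/mol reaction energy in electronic energy between the minima at the two ends of the path at ωB97M-V/def2-TZVP//B3LYP-D3(BJ)/def2-SVP in the gas phase. How high is the saddle point between them? The barrier in electronic energy above the minimum at the reactant end of the path in the gas phase, always with the saddle point and the minima on both sides as optimised at B3LYP-D3(BJ)/def2-SVP, comes to 65.1 kcal/mol at B3LYP-D3(BJ)/def2-SVP, 75.7 kcal/mol at M06-2X/def2-TZVP and 77.7 kcal/mol at ωB97M-V/def2-TZVP. The blind forecast of 65.0 kcal/mol for the barrier in electronic energy above the minimum at the reactant end of the path at ωB97M-V/def2-TZVP//B3LYP-D3(BJ)/def2-SVP in the gas phase came out 12.7 kcal/mol too low.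

The saddle point itself carries a single imaginary frequency of 414i cm-1. The bond being made ends the path with a C1-N2 distance of 1.47 Å at the product end of the path, and the optimised saddle point has a C1-N2 distance of 2.22 Å at the transition state. The forecast of 1.98 Å for C1-N2 came out 0.24 Å too short. The bond being broken starts the path with a C5-C1 distance of 1.55 Å at the reactant end of the path, and at the saddle point the structure shows a C5-C1 distance of 2.50 Å at the transition state. The forecast of 2.15 Å for C5-C1 came out 0.35 Å too short.

How far has each bond come? The bond orders are of Wiberg's kind, in the IAO basis and the charges are IAO charges, at B3LYP-D3(BJ)/def2-SVP. At the saddle point we read a bond order of 0.34 for C1-N2 at the transition state and a bond order of 0.25 for C5-C1. Along the chain the remaining bonds stand at a bond order of 1.66 for C9-N2, a bond order of 1.38 for C5-N6 and a bond order of 1.43 for C7-N6. As for the sequence, along the path C1-N2 lags behind C5-C1, and along the path the bonds change in one stage. Turning to the motion itself, C1-N2 makes up 42% of the stretching of the two forming and breaking bonds in the imaginary mode, and C5-C1 makes up 58% of the stretching of the two forming and breaking bonds in the imaginary mode. In bond order, C1-N2 has covered 34% of the way to its product bond order at the transition state, and C5-C1 has covered 74% of the way to its product bond order. The two forming and breaking bonds have made 54% of their change in bond order on average. The blind forecast that the transition state would be late does not hold: the transition state is central.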